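In `CC(C)(C)[C:9]1=[C:6](C)[CH2:8]O[CH2:7]1>>CC(C)(C)[c:9]1[c:6](C)[cH:8]o[cH:7]1.[H][H]`, H7-H8 forms, and H7-C7 and C8-H8 break. The step drawn here, read from left to right, is a loss of dihydrogen from a five-membered ring (a 1,4-elimination across the ring). The reactant `C[C:6]1=[C:9](C(C)(C)C)[CH2:7]O[CH2:8]1` is a dihydrofuran: a five-membered ring of one oxygen atom and four carbon atoms, with its one carbon-carbon double bond drawn between C9 and C6. C9 bears a tert-butyl group and C6 bears a methyl group, and neither of these two carbons bears a hydrogen. The other two ring carbons, C7 and C8, are methylene carbons. C7 is bonded to C9 and to the ring oxygen, and C8 is bonded to C6 and to the ring oxygen, so the oxygen stands between them. H7 is on C7 and H8 is on C8, and each of these carbons also bears a second hydrogen, which stays in place as drawn. The new bond H7-H8 joins two hydrogens from opposite sides of the ring oxygen. Within the carbon framework, C7-C9 rises to a double bond, C6-C8 rises to a double bond, and C9-C6 drops to a single bond. The two carbon-oxygen bonds of the ring are drawn alike on both sides of the reaction, as are the bonds to the tert-butyl and methyl groups. No atom carries a formal charge in any of the three structures. One molecule on the left gives two on the right. The ring product `C[c:6]1[cH:8]o[cH:7][c:9]1C(C)(C)C` is a furan, in which C7 and C8 each now bear one hydrogen, and the second product is dihydrogen, `[H][H]`. B3LYP-D3(BJ)/def2-SVP for energies, geometries and harmonic frequencies alike, an ideal gas at 298.15 K and 1 atm; in this class one molecule passes through the saddle point, and barriers count from the reactant at its lowest located minimum. The Gibbs free energy of activation is the electronic barrier plus the changes in zero-point energy and thermal enthalpy, plus the entropy term, which is minus the temperature times the change in entropy. In electronic energy 50.3 kcal/mol, in free energy 47.0 kcal/mol: this reaction's correction comes to -3.3 kcal/mol. 159 reactions of the class are counted: their median correction is -4.1 kcal/mol, and four of five run from -4.8 kcal/mol to -3.7 kcal/mol; here it lies over that range. A margin of 0.7 kcal/mol around the electronic barrier less 4.1 kcal/mol took in at least four in five of these reactions: keep it for a further reaction. For this reaction the median correction gives 46.2 kcal/mol, the computed barrier 47.0 kcal/mol: a gap of 0.8 kcal/mol, outside the margin.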